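Exam question: what does the step `CC1(C)[C:3](=O)[C:2]1(C)/[N:6]=[N:9]/C>>CC1(C)[C:3](=O)[N:9](C)[N:6]=[C:2]1C` cost, and what does its saddle point look like?

The forecaster could see the two structures, the bonds that change, the level and the medium; the numbers of the calculation stayed hidden from it. The drawing alone says a good deal. In the reactant, C3, C2 and a carbon bearing two methyl groups form a three-membered ring. C3 is a ketone carbon. C2 bears a methyl group and the azo chain, in which N6 is joined to C2 and N9 carries a methyl group. In the product the ring has five atoms: C3, N9, N6, C2 and the carbon with the two methyl groups. C3 keeps its oxygen, N9 keeps its methyl group and C2 keeps its methyl group. The atoms C3, C2, N6 and N9 form an open chain in the reactant, and the new bond joins the two ends of that chain. Four bonds change. N9-C3 forms and C3-C2 breaks. C2-N6 rises to a double bond and N9-N6 drops to a single bond.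

The forecaster reasoned that N9 would attack the carbonyl carbon C3 as the ring bond opened. It pictured the electrons of the ring bond sliding toward the nitrogen linkage at C2. It thought the acyl carbon would migrate from C2 to N9 across the azo unit in one concerted shift. The forecaster argued that the small ring and its electrophilic carbonyl carbon should let the ring bond give way before the nitrogen came very close. It expected C3-C2 to be stretched moderately from its starting length. It expected N9-C3 to be still long at the transition state. The forecaster concluded that the transition state would be central overall once the stretch was balanced against the reorganisation of the azo unit. The forecaster reasoned that the opening of the small ring should keep the barrier below that of a simple acyl shift.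

Now to the energies. Unless something else is named, an energy here is an electronic energy at M06-2X/def2-TZVP on geometries from B3LYP-D3(BJ)/def2-SVP in the gas phase, and a barrier is counted from the minimum at the reactant end of the path. The calculation gives a barrier of 19.2 kcal/mol in electronic energy above the minimum at the reactant end of the path at M06-2X/def2-TZVP//B3LYP-D3(BJ)/def2-SVP in the gas phase. The blind forecast of 23.0 kcal/mol for the barrier in electronic energy above the minimum at the reactant end of the path at M06-2X/def2-TZVP//B3LYP-D3(BJ)/def2-SVP in the gas phase was 3.8 kcal/mol too high. The step as a whole has a reaction energy in electronic energy between the minima at the two ends of the path at M06-2X/def2-TZVP//B3LYP-D3(BJ)/def2-SVP in the gas phase that comes to -66.5 kcal/mol.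

Next comes the ring bond. The optimised geometries have a C3-C2 distance of 1.50 Å at the reactant end of the path and a C3-C2 distance of 1.89 Å at the transition state. The forecast of 1.95 Å for C3-C2 was 0.06 Å too long, which counts as a hit.

The attacking nitrogen is the next question. Computed geometries put an N9-C3 distance of 1.37 Å at the product end of the path beside an N9-C3 distance of 2.32 Å at the transition state. The forecast of 2.15 Å for N9-C3 was 0.17 Å too short.

What remains is the electronic side of the step. By bond order is meant the Wiberg bond order in the IAO basis, by charge the IAO charge, at B3LYP-D3(BJ)/def2-SVP. What of the charges on the atoms of the new bond? The carbon has 0.38 e on C3 at the reactant end of the path and 0.44 e on C3 at the transition state. The nitrogen has -0.14 e on N9 at the reactant end of the path and -0.25 e on N9 at the transition state. The ring carbon that keeps its methyl group has 0.03 e on C2 at the reactant end of the path and -0.02 e on C2 at the transition state.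

How far has each bond come? For the pair that forms and breaks, the calculation reports N9-C3 with a bond order of 0.22 and C3-C2 with a bond order of 0.43. The two bonds to N6 show C2-N6 with a bond order of 1.27 and N9-N6 with a bond order of 1.60. As shares of the whole change, C3-C2 stands at 53% of its change in bond order, and N9-C3 stands at 18% of its change in bond order. C3-C2 is further along than N9-C3 at the transition state. The two forming and breaking bonds have made 35% of their change in bond order on average at the transition state. The blind forecast that the transition state would be central does not hold: the transition state is early.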